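`O=[C:5]1[CH:4]=[C:6](c2ccccc2)[C@@H:2]1Br`

A bromine atom sits on C2 and a phenyl group on C6, and these two carbons are neighbours in a four-membered ring of carbon atoms: `O=[C:5]1[CH:4]=[C:6](c2ccccc2)[C@@H:2]1Br>>O=[C:5]=[CH:4]/[C:6](c1ccccc1)=[CH:2]/Br`. The step drawn here, read from left to right, is an electrocyclic ring opening of a cyclobutenone to a vinylketene.

On the left, the ring runs from C5 to C4, on to C6, on to C2 and back to C5. C5 is the carbonyl carbon: it carries the molecule's one oxygen through a double bond and has no hydrogen. Its two neighbours in the ring are C4 and C2. C4 bears a single hydrogen and is joined to C6 by the ring's carbon-carbon double bond. C6 has no hydrogen, and the phenyl group stands in that position, so the ring double bond has a hydrogen at one end and the phenyl group at the other. C2 is the one saturated carbon of the ring and the stereocentre of the molecule, and it carries the bromine and one hydrogen. It is bonded to both C5 and C6, so the carbon with the bromine touches both the carbonyl carbon and the carbon with the phenyl group.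

The bond that breaks is C5-C2, the single bond between the carbonyl carbon and the bromine-bearing carbon, and with it the four-membered ring opens. No other bond breaks, and none forms. C5-C4 rises to a double bond. C6-C2 rises to a double bond. C4-C6 drops to a single bond.

The product is an open chain, with the oxygen at one end on C5, the bromine at the other end on C2, and the phenyl group on C6 between them. Two double bonds now meet at C5, and C2 is no longer a stereocentre.

Both barriers count from the reactant at its lowest located minimum, at B3LYP-D3(BJ)/def2-SVP in the gas phase, with geometries and harmonic frequencies of that level; in this class one molecule passes through the saddle point. Vibrations keep half a quantum each even at absolute zero: the zero-point energy; its change on the way to the saddle point goes into the barrier. This reaction's barrier: 24.3 kcal/mol in electronic energy, 22.6 kcal/mol with zero-point energy; the correction is -1.7 kcal/mol. 606 reactions counted for the class: a median correction of -1.7 kcal/mol, four in five between -1.9 kcal/mol and -1.5 kcal/mol. Taking 1.7 kcal/mol off the electronic barrier of each of these reactions gave the one with zero-point energy to within 0.2 kcal/mol in at least four cases in five: the margin to keep. Here: 22.6 kcal/mol with the median correction, 22.6 kcal/mol by the calculation: 0.0 kcal/mol apart, inside the margin.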